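Looking at `O=[CH:7][CH2:2][OH:5]` and `[H]/[N:9]=[CH:6]\C=C` on the board, the forecaster thought at once of a cyclic group transfer. To set names, partner A is `O=[CH:7][CH2:2][OH:5]`, which bears H5, C2, O5 and C7, and partner B is `[H]/[N:9]=[CH:6]\C=C`, which bears C6 and N9. What the drawing requires is plain enough. C2-C7 breaks and O5-H5 breaks, while C7-C6 forms and H5-N9 forms. The products are `[CH2:2]=[O:5]` and `C=C[CH:6]([NH2:9])[CH:7]=O`, and the reacting atoms C2, C7, C6, N9, H5 and O5 close a ring of six.

Let us retell the reasoning. The forecaster reasoned that the nitrogen of the imine should accept a proton readily. It reasoned that the proton transfer would therefore run somewhat in front of the rearrangement of the heavy atoms. The bond from that proton to nitrogen was expected to be fairly short at the saddle point, though still stretched. On the carbon side, the forecaster argued that a strong single bond between carbons would have to be largely broken while its replacement was only partly made. It expected that breaking bond to be clearly stretched. With no catalyst and no solvent to help, the forecaster judged that so much reorganisation should cost a good deal of energy. The overall energy change was expected to be small, since the forecaster thought the bonds traded on the two sides would roughly balance. From that balance the forecaster concluded that the transition state should be central.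

Now we turn to the geometry. We begin with the proton, where the optimised saddle point has H5-N9 measuring 1.05 Å at the transition state, beside O5-H5 measuring 1.69 Å. The forecast of 1.30 Å for H5-N9 came out 0.25 Å too long. Next we look at the carbon skeleton, and there the structure shows C2-C7 measuring 1.95 Å and C7-C6 measuring 2.21 Å. For the breaking carbon-carbon bond, the forecast of 2.10 Å for C2-C7 came out 0.15 Å too long, which counts as a hit.

We can also ask what moves at the top of the path. The saddle point carries a single imaginary frequency of 499i cm-1. Within that motion, of the stretching of the four forming and breaking bonds in the imaginary mode, C2-C7 makes up 45%, and of the stretching of the four forming and breaking bonds in the imaginary mode, H5-N9 makes up 1%.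

How far has each bond come? A word on definitions before we answer: the charges are IAO charges and the bond orders are of Wiberg's kind, in the IAO basis. For the proton pair, O5-H5 stands at 89% of its change in bond order at the transition state, and H5-N9 stands at 86% of its change in bond order. For the carbon pair, C2-C7 stands at 54% of its change in bond order, and C7-C6 stands at 30% of its change in bond order. Across the set, the four forming and breaking bonds have made 65% of their change in bond order on average. On where the saddle point lies, the blind forecast that the transition state would be central does not hold: the saddle point is late.

That leaves the energy, and we need a convention for it: barriers are counted from the separated molecules; unless something else is named they are given in electronic energy, in the gas phase, at B3LYP-D3(BJ)/def2-SVP. We split the climb between the two molecules and their mutual interaction. In the calculation, the electronic distortion energy of partner B at B3LYP-D3(BJ)/def2-SVP in the gas phase, 10.4 kcal/mol, is smaller than that of partner A, 119.6 kcal/mol. The two single-point levels yield a barrier in electronic energy above the separated molecules at M06-2X/def2-TZVP//B3LYP-D3(BJ)/def2-SVP in the gas phase that comes to 48.9 kcal/mol, then a barrier in electronic energy above the separated molecules at ωB97M-V/def2-TZVP//B3LYP-D3(BJ)/def2-SVP in the gas phase that comes to 49.4 kcal/mol. At the level of the geometry itself, the 119.6 kcal/mol of electronic energy to distort partner A, the 10.4 kcal/mol of electronic energy to distort partner B and the electronic interaction energy of -92.1 kcal/mol between them add up to the barrier of 37.9 kcal/mol in electronic energy above the separated molecules at B3LYP-D3(BJ)/def2-SVP in the gas phase. As to the height, the blind forecast of 33.0 kcal/mol for the barrier in electronic energy above the separated molecules at B3LYP-D3(BJ)/def2-SVP in the gas phase came out 4.9 kcal/mol too low.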